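`C[N:2]([C:4](C(F)F)=[O:3])[Si:8](C)(C)C>>C/[N:2]=[C:4](\C(F)F)[O:3][Si:8](C)(C)C`

`CC[C:4](=[O:3])[N:2](C)[Si:8](C)(C)C>>CC/[C:4]([O:3][Si:8](C)(C)C)=[N:2]\C`

As drawn, from left to right, either reaction is a 1,3-shift of a silyl group from nitrogen to oxygen.

Common to the difluoromethyl member and the ethyl member is the amide core: nitrogen N2 carries a methyl group and a trimethylsilyl group whose silicon is Si8, and N2 is bonded to the carbonyl carbon C4, which is double-bonded to oxygen O3. In both reactions the Si8-O3 bond forms and the Si8-N2 bond breaks. The N2-C4 bond rises to a double bond, and the C4-O3 bond drops to a single bond. The one group that is changed stands on C4: a difluoromethyl group in the difluoromethyl member, an ethyl group in the ethyl member. C4 is joined to both N2 and O3, the two atoms that exchange the bond to Si8. The group therefore sits next to both of them, on a carbon that neither gains nor loses a neighbouring atom. The bond from C4 to the group stays in place, and no bond inside the group changes as drawn. Each product has C4 double-bonded to N2, which keeps its methyl group, and singly bonded to O3, which now carries the trimethylsilyl group.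

The energies in both media rest on the geometries optimised in the gas phase; a gap is called only where it is larger than 1.0 kcal/mol; the zero of both barriers is the reactant at its lowest located minimum; the numbers compared are electronic energies at B3LYP-D3(BJ)/def2-SVP.

In the gas phase, the difluoromethyl member has a barrier of 20.5 kcal/mol and the ethyl member one of 18.3 kcal/mol; the ethyl member's is the lower by 2.2 kcal/mol.

For the difluoromethyl member the barrier in a conductor-like polarizable continuum model of toluene is 21.0 kcal/mol, for the ethyl member it is 18.8 kcal/mol; the gap is 2.2 kcal/mol, and the lower barrier is the ethyl member's.

The change from the gas phase to the conductor-like model of toluene moves the difluoromethyl member's barrier by +0.5 kcal/mol and the ethyl member's by +0.5 kcal/mol: taken as the ethyl member's barrier less the difluoromethyl member's, the gap is -2.2 kcal/mol before the change and after, the same to the tenth.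

With 244 pairs of 171 reactions of this class counted, the sizes of the moves have these medians: 0.4 kcal/mol for a barrier, 0.1 kcal/mol for a gap; for eight of ten gaps the move is 0.3 kcal/mol or less; where the gap is called in the gas phase, in 162 pairs, the order holds in the conductor-like model of toluene in 155, turns in none and is too close to call in 7; this pair is among those counted.

As for a further pair of this class, the gap in the conductor-like model of toluene is estimated as the gap in the gas phase, plus or minus 0.3 kcal/mol in eight cases of ten; against a gap's 0.1 kcal/mol, a barrier's own median move is 0.4 kcal/mol: twice as much or more; what is counted is what the change of medium does to a pair's gap, not the error of the continuum model.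

For this pair the gap's move is 0.0 kcal/mol: within the 0.3 kcal/mol that covers eight cases of ten; the pair's order holds: the ethyl member has the lower barrier in the gas phase and in the conductor-like model of toluene.

How often such an estimate holds was counted on some computed cases of the class; for further cases it may hold less often.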